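What did the forecaster make of `C=[C:8]=[CH:9][C-:6]=[NH2+:1]` on first sight? The forecaster reasoned that the negative C6 next to the positive N1 was another way of drawing a divalent carbon with an amino group on it. The forecaster pictured methane, `[CH4:3]`, as the partner that gives up one of its bonds to hydrogen.

Which bonds change? The drawn structures say this much. C3-C6 forms, C8-H3 forms and C3-H3 breaks, and the product is the single molecule `C=[CH:8]/[CH:9]=[C:6](\[CH3:3])[NH2:1]`. The reacting atoms C3, H3, C8, C9 and C6 make up a ring of five atoms at the transition state.

How high did the forecaster think the barrier would be? The forecaster argued that the amino group would feed electrons into C6 and so make that carbon a sluggish partner for an alkane. It reasoned that methane has a strong and unpolarised bond to hydrogen, and that C8 would offer the hydrogen no advantage of electronegativity. The forecaster thought that the ring of five atoms and the growing conjugation of the diene would ease the step somewhat. The barrier was expected to reflect all of this.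

Where did the forecaster place the transition state? The forecaster reasoned that turning a divalent carbon and an alkane into a conjugated diene should release much energy. It concluded that the transition state would therefore be early. H3 was expected to stand away from C8 at a distance beyond that of a normal bond, and the gap between C3 and C6 was expected to be long.

Whose numbers come next?

The RGD1 data set reports no path followed from this saddle point at a DFT level; it assigned the saddle point to this reaction with a trained classifier. The saddle point and the energies are the set's: electronic energies at B3LYP-D3/TZVP in the gas phase, each side as the set optimised it, each molecule on its own. Ours, at B3LYP-D3(BJ)/def2-SVP on the set's geometries, are the bond orders (Wiberg, IAO basis) and the IAO charges.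

What does the saddle point look like? The calculation gives 2.46 Å for C3-C6 and 1.34 Å for C8-H3 and 1.37 Å for C3-H3 at the transition state. The hydrogen sits between its two carbons with a C3-H3 bond order of 0.48 and a C8-H3 bond order of 0.46. On these two bonds: at the transition state, C3-H3 and C8-H3 are about equally far along.

How far has the new carbon-carbon bond come? The calculation finds that C3-C6 stands at 29% of its change in bond order at the transition state. Set beside the new bond to hydrogen, at the transition state, C3-C6 is less advanced than C8-H3. Over the whole set, the three forming and breaking bonds have made 43% of their change in bond order on average at the transition state.

What of the chain between N1 and C8? The calculation gives a C6-N1 bond order of 1.47, a C6-C9 bond order of 1.51 and a C9-C8 bond order of 1.35.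

Where does the charge sit? The calculation puts C3 with a charge of -0.50 e and H3 with a charge of 0.15 e. The two carbons that receive the new bonds are C6 with a charge of 0.00 e and C8 with a charge of -0.08 e.

What are the energies? The calculation gives a barrier above the separate reactants that comes to 44.1 kcal/mol. The step as a whole has a -63.8 kcal/mol reaction energy. For the way back the calculation gives a reverse barrier above the product that comes to 107.8 kcal/mol.

What became of each item? On the height of the barrier: the blind forecast of 29.0 kcal/mol for the barrier was 15.1 kcal/mol too low. On the carbon-carbon distance: the blind forecast of 2.35 Å for C3-C6 at the transition state was 0.11 Å too short, which counts as a hit. On the distance from the hydrogen to its new carbon: the forecast of 1.55 Å for C8-H3 was 0.21 Å too long. On the place of the saddle point: the blind forecast that the transition state would be early does not hold: the saddle point is central.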